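Two groups carry the reacting atoms as drawn: a hydroxymethyl group on a para-bromophenyl ring, and the formyl group of acetaldehyde, both on the left of this arrow: `Brc1ccc([CH2:5][OH:8])cc1.C[CH:9]=[O:6]>>Brc1ccc([CH:5]=[O:8])cc1.C[CH2:9][OH:6]`. The step drawn here, read from left to right, is an uncatalysed transfer of two hydrogens from an alcohol to a carbonyl group.

The alcohol is para-bromobenzyl alcohol, `[OH:8][CH2:5]c1ccc(Br)cc1`. Its reacting carbon, C5, is a methylene carbon: it bears H5, one further hydrogen that stays in place, the hydroxyl oxygen O8 and a carbon of the benzene ring. O8 bears H8. The bromine stands on the ring carbon para to the one that bears C5, two bonds and more from any atom that reacts, and neither the bromine nor the ring carries a label. The partner is acetaldehyde, `C[CH:9]=[O:6]`. Its carbonyl carbon C9 bears one hydrogen and a methyl group and is doubly bonded to O6, which bears nothing else.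

Two bonds to hydrogen break, H5-C5 and O8-H8, and two form, H5-C9 and H8-O6. H5 thus passes from carbon to carbon, and H8 from oxygen to oxygen. C5-O8 rises to a double bond, and C9-O6 drops to a single bond. The drawn structures name these changes; they leave open the sequence in which they happen. No carbon-carbon bond forms or breaks.

What is new in para-bromobenzaldehyde, `[O:8]=[CH:5]c1ccc(Br)cc1`, is the formyl group: C5 bears one hydrogen and a double bond to O8. What is new in ethanol, `C[CH2:9][OH:6]`, is a methylene carbon C9 bearing the former H5 and a hydroxyl oxygen O6 bearing the former H8.

Gas phase, electronic energies, barriers from the separated molecules; the geometries come from B3LYP-D3(BJ)/def2-SVP. From B3LYP-D3(BJ)/def2-SVP to B3LYP-D3(BJ)/def2-TZVP this step's barrier goes from 17.4 kcal/mol to 21.8 kcal/mol: by +4.4 kcal/mol. In its class, 92 steps computed alike, the same change comes to +5.5 kcal/mol in the median and to between +4.6 kcal/mol and +6.2 kcal/mol in eight of ten: this step lies under the lower end of that span. For a next step of this class computed alike: add the class's median to the barrier at B3LYP-D3(BJ)/def2-SVP and allow for 0.9 kcal/mol: in eight of ten or more of these steps the sum lay that near the barrier at B3LYP-D3(BJ)/def2-TZVP. On this step itself 17.4 kcal/mol with the median added gives 22.9 kcal/mol, 1.1 kcal/mol from the 21.8 kcal/mol at B3LYP-D3(BJ)/def2-TZVP: outside that allowance; taken as it is, the barrier at B3LYP-D3(BJ)/def2-SVP misses that at B3LYP-D3(BJ)/def2-TZVP by 4.4 kcal/mol; this step is itself among the 92 steps counted.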